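In `C/[N+:9]([CH2-:8])=[CH:4]/C#N.O=[N+]([O-])[CH:5]=[CH2:6]>>C[N:9]1[CH2:8][C@H:5]([N+](=O)[O-])[CH2:6][C@@H:4]1C#N`, a cyano group sits on C4, a nitro group sits on C5, and a methyl group sits on N9, the nitrogen between C4 and C8. As drawn, from left to right, this step is a 1,3-dipolar cycloaddition of an azomethine ylide to an alkene.

The ylide `C/[N+:9]([CH2-:8])=[CH:4]/C#N` has a chain of three atoms, C4, N9 and C8. As drawn, N9 bears the positive charge and a double bond to C4, which carries one hydrogen beside its cyano group. C8 is a methylene end that bears the negative charge and is joined to N9 by a single bond. The alkene `O=[N+]([O-])[CH:5]=[CH2:6]` has its double bond between C6 and C5. C5 carries one hydrogen and the nitro group, whose nitrogen and oxygen hold a pair of formal charges of their own, and C6 is a methylene end. Two bonds form between the partners: C4-C6 joins the cyano-bearing carbon of the ylide to the methylene end of the alkene, and C8-C5 joins the methylene end of the ylide to the nitro-bearing carbon. C6-C5 drops to a single bond, and the carbon-nitrogen double bond of the ylide appears as a single bond in the product. The transition state of this step has the exo shape.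

The product `C[N:9]1[CH2:8][C@H:5]([N+](=O)[O-])[CH2:6][C@@H:4]1C#N` is a five-membered ring holding one nitrogen and four carbons. N9 is a neutral amine nitrogen that keeps its methyl group, the formal charges of the ylide are gone, and C4 and C5 are drawn as stereocentres.

Gas phase, electronic energies, barriers from the complex of the two partners; the geometries come from B3LYP-D3(BJ)/def2-SVP. The two molecules first bind to a complex that lies 7.6 kcal/mol below them at B3LYP-D3(BJ)/def2-SVP; the saddle point lies above that complex and 5.8 kcal/mol below the separated molecules: hence the barriers here count from the complex. Keep basis-set superposition in mind: with a double-zeta basis, partners that sit close use each other's basis functions, so the complex and the saddle point both come out a few kcal/mol too low relative to the separated molecules. From B3LYP-D3(BJ)/def2-SVP to ωB97M-V/def2-TZVP this step's barrier goes from 1.8 kcal/mol to 3.0 kcal/mol: by +1.2 kcal/mol. Among the 308 steps of its class computed alike the median move is +1.5 kcal/mol; between +0.4 kcal/mol and +2.5 kcal/mol lie eight of ten: this step lies inside that span. A next step of this class computed alike: its barrier at B3LYP-D3(BJ)/def2-SVP plus the class's median, give or take 1.1 kcal/mol, is what to expect at ωB97M-V/def2-TZVP: it held in eight of ten or more of these steps. For this step the sum is 3.3 kcal/mol and the barrier at ωB97M-V/def2-TZVP 3.0 kcal/mol: 0.3 kcal/mol apart, within the allowance; taken as it is, the barrier at B3LYP-D3(BJ)/def2-SVP misses that at ωB97M-V/def2-TZVP by 1.2 kcal/mol; this step is one of the 308 steps counted.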